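Read from the structures, `COC(=O)[CH:1]=[N+:4]=[N-:8].C[C:7]#[C:9]c1ccoc1>>COC(=O)[C@H:1]1[N:4]=[N:8][C:7](C)=[C:9]1c1ccoc1` puts an ester group and a hydrogen on C1, the carbon end of the diazo unit, which runs through N4 to the terminal N8. The alkyne partner carries a methyl group on C7 and a furan ring on C9, so both of its reacting carbons are substituted. Two bonds form, C1-C9 and N8-C7, and a five-membered ring closes. C1-N4 drops to a single bond, C7-C9 drops from a triple to a double bond, and C1 becomes a saturated carbon that bears the ester group. As drawn, from left to right, this step is a 1,3-dipolar cycloaddition of a diazo compound to an alkyne.

From the structures one would expect the ester group to pull electron density out of the diazo unit. That should make the diazo carbon less nucleophilic and the dipole somewhat slower than an unsubstituted diazoalkane. Substituents on both alkyne carbons should hinder the approach as the two new bonds form. The forecaster reasoned that bending the alkyne out of linearity would cost distortion energy. The reaction itself should be strongly downhill, since two new sigma bonds would replace one carbon-carbon pi bond and one carbon-nitrogen pi bond. The forecaster argued that the ester group would lose some conjugation at the saturated carbon, and that this would temper the energy released.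

Here the level is ωB97M-V/def2-TZVP//B3LYP-D3(BJ)/def2-SVP in the gas phase, energies are told in electronic energy and a barrier is measured from the separated molecules, save where something else is named. The reacting atoms form a ring of five atoms at the transition state, where the ester carbonyl group is s-cis to the reacting C1-N4 double bond. The calculation places this saddle point at a barrier that comes to 22.3 kcal/mol above the separated molecules, in electronic energy at ωB97M-V/def2-TZVP//B3LYP-D3(BJ)/def2-SVP in the gas phase. The blind forecast of 21.0 kcal/mol for the barrier in electronic energy above the separated molecules at ωB97M-V/def2-TZVP//B3LYP-D3(BJ)/def2-SVP in the gas phase lies 1.3 kcal/mol under the calculated value and counts as a hit.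

The same saddle point carries other numbers in other kinds of energy. Zero-point energy enters next, and the step shows a barrier that comes to 23.1 kcal/mol above the separated molecules, in electronic energy with zero-point energy at ωB97M-V/def2-TZVP//B3LYP-D3(BJ)/def2-SVP in the gas phase. Enthalpy gives a barrier that comes to 22.7 kcal/mol above the separated molecules, in enthalpy at ωB97M-V/def2-TZVP//B3LYP-D3(BJ)/def2-SVP in the gas phase. The free energy of activation is the free-energy difference between the saddle point and the separated molecules in a chosen standard state, with enthalpy and entropy both counted. The harmonic treatment gives a barrier that comes to 36.6 kcal/mol above the separated molecules, in free energy (harmonic, 1 atm) at ωB97M-V/def2-TZVP//B3LYP-D3(BJ)/def2-SVP in the gas phase. Treating the low modes after Grimme yields a barrier that comes to 37.2 kcal/mol above the separated molecules, in free energy (low modes after Grimme, 1 atm) at ωB97M-V/def2-TZVP//B3LYP-D3(BJ)/def2-SVP in the gas phase. The standard state comes last: the low-mode treatment gives a barrier that comes to 35.3 kcal/mol above the separated molecules, in free energy (low modes after Grimme, 1 M) at ωB97M-V/def2-TZVP//B3LYP-D3(BJ)/def2-SVP in the gas phase, and the harmonic one gives a barrier that comes to 34.7 kcal/mol above the separated molecules, in free energy (harmonic, 1 M) at ωB97M-V/def2-TZVP//B3LYP-D3(BJ)/def2-SVP in the gas phase.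

The step leads to the ring `COC(=O)[C@H]1N=NC(C)=C1c1ccoc1`. The path closes with a reaction energy that comes to -42.1 kcal/mol between the minima at the two ends of the path, in electronic energy at ωB97M-V/def2-TZVP//B3LYP-D3(BJ)/def2-SVP in the gas phase. The geometry method has a reaction energy that comes to -38.3 kcal/mol between the minima at the two ends of the path, in electronic energy at B3LYP-D3(BJ)/def2-SVP in the gas phase. The separated molecules show a reaction energy that comes to -48.6 kcal/mol between the separate, relaxed molecules of the two sides, in electronic energy at ωB97M-V/def2-TZVP//B3LYP-D3(BJ)/def2-SVP in the gas phase. The blind forecast of -42.0 kcal/mol for the reaction energy in electronic energy between the separate, relaxed molecules of the two sides at ωB97M-V/def2-TZVP//B3LYP-D3(BJ)/def2-SVP in the gas phase lies 6.6 kcal/mol over the calculated value.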